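I need two new bonds between `Fc1ccc([C:8]#[N+:6][O-:5])cc1` and `CC[C:3]#[CH:9]`. One closes on C8, the other on O5. Their partners are C3 and C9. I read the ends carefully. C8 carries the fluorinated benzene ring and is triple-bonded to N6, and N6 carries O5. C3 carries the ethyl group, C9 carries a hydrogen, and C9-C3 is the triple bond of the alkyne. The ends can pair in two ways, and I write both down.

I take the substituted carbon at oxygen path: `Fc1ccc([C:8]#[N+:6][O-:5])cc1.CC[C:3]#[CH:9]>>CC[c:3]1[o:5][n:6][c:8](-c2ccc(F)cc2)[cH:9]1`. Here C8-C9 forms and O5-C3 forms. The product is `CC[c:3]1[cH:9][c:8](-c2ccc(F)cc2)[n:6][o:5]1`. C3 is joined to O5 in it, and C9 sits between C3 and C8 with its hydrogen.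

Next comes the substituted carbon at carbon path: `Fc1ccc([C:8]#[N+:6][O-:5])cc1.CC[C:3]#[CH:9]>>CC[c:3]1[c:8](-c2ccc(F)cc2)[n:6][o:5][cH:9]1`. Here C8-C3 forms and O5-C9 forms. The product is `CC[c:3]1[cH:9][o:5][n:6][c:8]1-c1ccc(F)cc1`. C3 is joined to C8 in it, and C9 sits between C3 and O5 with its hydrogen.

Each product has a five-membered ring of O5, N6, C8, C9 and C3. The ring atoms are the same on both paths, and their connections differ. C8-N6 and C9-C3 are triple as drawn and stand as ring bonds in each product. I put the open points as questions. How far have the new bonds come at each transition state? How high is each barrier? Which path has the smaller barrier? How do the two reaction energies compare?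

I start with the substituted carbon at oxygen path. At its transition state the reacting atoms form a ring of five atoms. The optimised structure has lengths of 2.21 Å for C8-C9 and 2.39 Å for O5-C3 at the transition state of the substituted carbon at oxygen path. How far have these two bonds come? The bond orders are of Wiberg's kind, in the IAO basis, at B3LYP-D3(BJ)/def2-SVP. C8-C9 has made 22% of its change in bond order at the transition state of the substituted carbon at oxygen path, and O5-C3 has made 15% of its change in bond order. I leave that pair as it stands and move on.

Now I ask the same of the substituted carbon at carbon path. Its reacting atoms form a ring of five atoms as well. The calculation has lengths of 2.23 Å for C8-C3 and 2.27 Å for O5-C9 at the transition state of the substituted carbon at carbon path. C8-C3 has made 22% of its change in bond order, and O5-C9 has made 19% of its change in bond order.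

Now the heights. Both paths begin from the same pair of molecules. Here the level is ωB97M-V/def2-TZVP//B3LYP-D3(BJ)/def2-SVP in the gas phase, energies are told in electronic energy and a barrier is measured from the separated molecules, save where something else is named. I set the two barriers side by side: going from the substituted carbon at oxygen path to the substituted carbon at carbon path raises the barrier in electronic energy above the separated molecules at ωB97M-V/def2-TZVP//B3LYP-D3(BJ)/def2-SVP in the gas phase by 1.4 kcal/mol, from 14.4 kcal/mol to 15.8 kcal/mol. The substituted carbon at oxygen path is favoured over the substituted carbon at carbon path, of the paths computed.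

What sets the two transition states apart? I begin with where each one stands on its path. The transition state is early in both paths. Does one new bond run ahead of its partner on the substituted carbon at carbon path? C8-C3 and O5-C9 are about equally far along at the transition state of the substituted carbon at carbon path.

I turn to the product side. The reaction energy in electronic energy between the separate, relaxed molecules of the two sides at ωB97M-V/def2-TZVP//B3LYP-D3(BJ)/def2-SVP in the gas phase on the substituted carbon at carbon path, -81.8 kcal/mol, is higher than that on the substituted carbon at oxygen path, -86.1 kcal/mol.

One pair of barriers remains to set down. The barrier in electronic energy above the separated molecules at B3LYP-D3(BJ)/def2-SVP in the gas phase on the substituted carbon at oxygen path, 10.3 kcal/mol, is lower than that on the substituted carbon at carbon path, 12.1 kcal/mol.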